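`c1ccc([N+:1](=[CH2:9])[O-:8])cc1.CO[C:7]#[CH:6]>>CO[C:7]1=[CH:6][CH2:9][N:1](c2ccccc2)[O:8]1`

`CC[N+:1](=[CH2:9])[O-:8].CO[C:7]#[CH:6]>>CC[N:1]1[CH2:9][CH:6]=[C:7](OC)[O:8]1`

Each of the two reactions drawn here, read from left to right, is a 1,3-dipolar cycloaddition of a nitrone to an alkyne.

What stays the same in the phenyl member and the ethyl member is the alkyne and the reacting core of the nitrone. In that core, C9 is a methylene end doubly bonded to N1, which carries a formal positive charge, and O8 is singly bonded to N1 and carries a formal negative charge. In the alkyne, C6 is the end carbon with its hydrogen, and C7 carries the methoxy group. Two bonds form: C9-C6 and O8-C7. No bond breaks outright as drawn: C9-N1 drops to a single bond, and C6-C7 goes from a triple bond to a double bond. The formal charges on N1 and O8 are gone in the product. The one group that is changed sits on N1: a phenyl ring in the phenyl member, an ethyl group in the ethyl member. N1 takes on no new bond itself, but it is bonded to C9 and O8, the two nitrone atoms that do. Each product is a five-membered ring of N1, C9, C6, C7 and O8, and it keeps the phenyl or ethyl group on N1.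

For either member a barrier is the height above the separated molecules; the energies in both media rest on the geometries optimised in the gas phase; every barrier below is an electronic energy at B3LYP-D3(BJ)/def2-SVP; no lower barrier is named where the two lie within 1.0 kcal/mol.

The phenyl member's barrier stands at 2.8 kcal/mol and the ethyl member's at 5.9 kcal/mol in the gas phase: the two lie 3.1 kcal/mol apart, and the phenyl member has the lower barrier.

In a conductor-like polarizable continuum model of toluene, the phenyl member has a barrier of 4.8 kcal/mol and the ethyl member one of 8.4 kcal/mol; the gap is 3.6 kcal/mol, and the lower barrier is the phenyl member's.

The phenyl member's barrier moves by +2.0 kcal/mol from the gas phase to the conductor-like model of toluene, the ethyl member's by +2.5 kcal/mol; with its sign, as the ethyl member's barrier less the phenyl member's, the gap reads +3.1 kcal/mol and then +3.6 kcal/mol: a move of 0.5 kcal/mol.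

Taking the counted pairs of the class together, 266 pairs of 274 reactions, a single barrier moves by a median of 2.2 kcal/mol, the gap of a pair by a median of 0.2 kcal/mol, signs left aside; eight of ten gaps keep within 0.4 kcal/mol; counted over the 183 pairs whose gap is called in the gas phase: the same order in the conductor-like model of toluene in 173, the other order in none, too close to call in 10; this pair is among those counted.

As for a further pair of this class, take the gap in the gas phase as the estimate of the gap in the conductor-like model of toluene, usually to within 0.4 kcal/mol; a barrier by itself moves by 2.2 kcal/mol in the median, at least twice as far as a gap (0.2 kcal/mol); what is counted is how the change of medium carries through a pair, not the error of the continuum model.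

The gap of this pair moves by 0.5 kcal/mol, which lies beyond the 0.4 kcal/mol of eight in ten; the pair's order holds: the phenyl member has the lower barrier in the gas phase and in the conductor-like model of toluene.

How often such an estimate holds was counted on some computed cases of the class; for further cases it may hold less often.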